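In `C[C:5]1=[C:10](c2ccc(F)cc2)[CH2:6][CH:7]=[CH:11][CH2:1]1>>C[c:5]1[c:10](-c2ccc(F)cc2)[cH:6][cH:7][cH:11][cH:1]1.[H][H]`, H6-H1 has to form, and H6-C6 and C1-H1 have to break. As drawn, from left to right, this step is a loss of dihydrogen from a cyclohexa-1,4-diene to an arene. The reactant's core is a six-membered carbocycle whose ring runs C5, C10, C6, C7, C11, C1 and back to C5. Two ring double bonds, C5-C10 and C7-C11, are separated on each side by a methylene carbon, C6 on one side and C1 on the other. C5 carries a methyl group. C10 carries a fluorophenyl group, whose fluorine stands para to the bond to C10. C7 and C11 each bear one hydrogen. C6 bears H6 and another hydrogen, and it is bonded to C10, the carbon with the fluorophenyl group. C1 bears H1 and another hydrogen, and it is bonded to C5, the carbon with the methyl group. The two departing hydrogens therefore come from two different ring carbons, and each of those carbons keeps one hydrogen. H6-C6 and C1-H1 break, and H6-H1 forms. The six ring atoms stay joined in the same sequence. Within the ring, C6-C10, C6-C7, C5-C1 and C1-C11, single bonds in the reactant, each gain double-bond character, and C10-C5 and C11-C7, drawn double in the reactant, become arene ring bonds. New in the products are the arene ring, with the methyl and fluorophenyl groups on the neighbouring carbons C5 and C10, and the dihydrogen molecule made of H6 and H1. Gas phase, electronic energies, barriers from the reactant at its lowest located minimum; the geometries come from B3LYP-D3(BJ)/def2-SVP. Between M06-2X/def2-TZVP and ωB97M-V/def2-TZVP this step's barrier moves by -0.5 kcal/mol: from 49.8 kcal/mol to 49.3 kcal/mol. Over 73 steps of the class, computed alike, that change has a median of -0.7 kcal/mol; its middle eight tenths run from -0.9 kcal/mol to -0.4 kcal/mol: this step lies inside that span. In eight of ten or more of these steps the class's median, added to the barrier at M06-2X/def2-TZVP, gave the barrier at ωB97M-V/def2-TZVP to within 0.3 kcal/mol: on a next step of the class computed alike allow for that much. For this step too the sum came within the allowance: 49.1 kcal/mol, 0.2 kcal/mol from its barrier at ωB97M-V/def2-TZVP; with nothing added the two barriers lie 0.5 kcal/mol apart; this step is itself among the 73 steps counted.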